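`CCC(=O)[N-:2][N+:9](C)=[CH2:1].C[Se][CH:4]=[CH2:5]>>CCC(=O)[N:2]1[N:9](C)[CH2:1][C@H:4]([Se]C)[CH2:5]1`

`CCC(=O)[N-:2][N+:9](C)=[CH2:1].CO[CH:4]=[CH2:5]>>CCC(=O)[N:2]1[N:9](C)[CH2:1][C@@H:4](OC)[CH2:5]1`

Taken from left to right as drawn, each of the two reactions is a 1,3-dipolar cycloaddition of an azomethine imine to an alkene.

The single change between the two structures is the group on C4: a methylseleno group, bonded through selenium, in the methylseleno member, and a methoxy group, bonded through oxygen, in the methoxy member. The left-hand side of each reaction holds two molecules. One is the azomethine imine, common to both members: C1, a methylene carbon, is double-bonded to N9, which bears a methyl group and a formal positive charge, and N9 is bonded to N2, which bears a propanoyl group and a formal negative charge. The other is the alkene, with C4 double-bonded to the methylene carbon C5. The right-hand side of each reaction is one neutral molecule with a five-membered ring of N2, N9, C1, C4 and C5. Two bonds form in both members: C1-C4 and N2-C5 are new bonds. C1-N9 drops to a single bond, C4-C5 drops to a single bond, and the formal charges on N2 and N9 are gone. On the left-hand side the changed group stands directly on C4, an atom of the alkene double bond; on the right-hand side it stands directly on C4, the ring carbon bonded to C1 and C5.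

A difference of 1.0 kcal/mol or less is too close to call; above that, the lower reaction energy is the more negative or less positive one; the reaction energies compared come from the single level B3LYP-D3(BJ)/def2-SVP, for the gas phase; right-hand side less left-hand side, taken between the separate, relaxed molecules of the two sides: that is either member's reaction energy; the same structures, optimised at B3LYP-D3(BJ)/def2-SVP, are used for both kinds of energy, and the harmonic frequencies come from that level; in the zero-point-corrected energy each molecule's electronic energy is raised by the zero-point energy of its harmonic vibrations.

The methylseleno member has a reaction energy of -47.6 kcal/mol in electronic energy, the methoxy member one of -43.8 kcal/mol: the methylseleno member is lower in reaction energy by 3.8 kcal/mol.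

In the zero-point-corrected energy the reaction energy of the methylseleno member is -42.8 kcal/mol and that of the methoxy member -39.5 kcal/mol: a difference of 3.3 kcal/mol, and the methylseleno member lies lower.

The methoxy member's reaction energy less the methylseleno member's equals the energy of an exchange on paper, in which the methoxy member's reaction runs forwards and the methylseleno member's backwards.

Between electronic energy and the zero-point-corrected energy the shifts in reaction energy are +4.8 kcal/mol for the methylseleno member, +4.3 kcal/mol for the methoxy member: the difference goes from +3.8 kcal/mol to +3.3 kcal/mol, a change of 0.5 kcal/mol.

Within the class (288 counted pairs from 303 reactions), this change of the kind of energy shifts a reaction energy by 4.9 kcal/mol and the difference within a pair by 0.2 kcal/mol, median sizes; in eight pairs out of ten the difference changes by at most 0.5 kcal/mol; for the 200 pairs that can be ranked in electronic energy, the ranking in the zero-point-corrected energy is the same in 184, reversed in none and too close to call in 16; this pair was itself counted for the class.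

Given a further pair from this class, carry the difference in electronic energy over unchanged; eight times out of ten the difference in the zero-point-corrected energy lies within 0.5 kcal/mol of that; the lower member stays the lower in 184 of 200 pairs that can be ranked; one reaction energy alone shifts by 4.9 kcal/mol in the median, at least double the 0.2 kcal/mol of a difference; the counts compare one setting with the other and give no verdict on the harmonic treatment.

This pair's own difference changes by 0.5 kcal/mol between the two settings, within the rule's 0.5 kcal/mol; the methylseleno member stays the lower member, in electronic energy and in the zero-point-corrected energy.

How often such an estimate holds was counted on some computed cases of the class; for further cases it may hold less often.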